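The question is how high the barrier of the step `C[C:7]1=[CH:1][C:4](=O)[C@H:6]1OC(F)(F)F>>C/[C:7]([CH:1]=[C:4]=O)=[CH:6]\OC(F)(F)F` is, and how far that number differs from one level of theory to another on one set of optimised structures.

The reactant is a four-membered ring of carbon atoms. C4 carries the carbonyl oxygen and is bonded to C1 and C6. C6 carries one hydrogen and the trifluoromethoxy group, and its other ring neighbour is C7. C7 carries the methyl group and is joined to C1 by the ring double bond, and C1 carries one hydrogen. In the product each of these groups stays on its carbon, and the ring is gone. Reading the two sides against each other, C4-C6 breaks. C4-C1 rises to a double bond, C7-C6 rises to a double bond, and C1-C7 drops to a single bond. C4 and its oxygen now end an open chain.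

As drawn, from left to right, this step is an electrocyclic ring opening of a cyclobutenone to a vinylketene.

The saddle point and the minima on both sides were optimised at B3LYP-D3(BJ)/def2-SVP, and every other level here is a single point on those structures. Three things are open. What does each change of level do to the barrier? How high is the barrier at each level? Which sign does the reaction energy carry at each level? Barriers are counted from the reactant at its lowest located minimum; unless something else is named they are given in electronic energy, in the gas phase, at B3LYP-D3(BJ)/def2-SVP.

Take the levels by name, beginning with the one that keeps the functional of the optimisation and changes the basis set. Going from B3LYP-D3(BJ)/def2-SVP to B3LYP-D3(BJ)/6-31G(d)//B3LYP-D3(BJ)/def2-SVP, in electronic energy in the gas phase, moves the barrier, counted from the reactant at its lowest located minimum, by 0.7 kcal/mol, which counts as about the same.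

Two levels with one other functional and two different basis sets come next. Going from B3LYP-D3(BJ)/def2-SVP to M06-2X/6-311+G(d,p)//B3LYP-D3(BJ)/def2-SVP, in electronic energy in the gas phase, raises the barrier, counted from the reactant at its lowest located minimum, by 2.7 kcal/mol. For the second of the pair, going from B3LYP-D3(BJ)/def2-SVP to M06-2X/def2-TZVP//B3LYP-D3(BJ)/def2-SVP, in electronic energy in the gas phase, raises the barrier, counted from the reactant at its lowest located minimum, by 2.3 kcal/mol.

Two levels remain, each with a functional of its own, and the first of them keeps the basis set of the optimisation. Going from B3LYP-D3(BJ)/def2-SVP to PBE0-D3(BJ)/def2-SVP//B3LYP-D3(BJ)/def2-SVP, in electronic energy in the gas phase, raises the barrier, counted from the reactant at its lowest located minimum, by 2.5 kcal/mol. For the other, going from B3LYP-D3(BJ)/def2-SVP to ωB97X-D/6-311+G(d,p)//B3LYP-D3(BJ)/def2-SVP, in electronic energy in the gas phase, raises the barrier, counted from the reactant at its lowest located minimum, by 3.8 kcal/mol.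

With the shifts stated, the barriers themselves come in the same order of levels. Keeping the structures of the saddle point and of the minima on both sides as B3LYP-D3(BJ)/def2-SVP gave them, the barrier in electronic energy above the reactant at its lowest located minimum in the gas phase is 22.7 kcal/mol at B3LYP-D3(BJ)/def2-SVP, 23.4 kcal/mol at B3LYP-D3(BJ)/6-31G(d), 25.4 kcal/mol at M06-2X/6-311+G(d,p), 25.0 kcal/mol at M06-2X/def2-TZVP, 25.2 kcal/mol at PBE0-D3(BJ)/def2-SVP and 26.6 kcal/mol at ωB97X-D/6-311+G(d,p).

Now the energy between the two sides of the step, again level by level, starting from the level of the optimisation. The step has a reaction energy in electronic energy between the separate, relaxed molecules of the two sides at B3LYP-D3(BJ)/def2-SVP in the gas phase that comes to -2.8 kcal/mol. Beside it stands a reaction energy in electronic energy between the separate, relaxed molecules of the two sides at B3LYP-D3(BJ)/6-31G(d)//B3LYP-D3(BJ)/def2-SVP in the gas phase that comes to -0.7 kcal/mol. The next pair of levels begins with a reaction energy in electronic energy between the separate, relaxed molecules of the two sides at M06-2X/6-311+G(d,p)//B3LYP-D3(BJ)/def2-SVP in the gas phase that comes to -1.8 kcal/mol. Its second member gives a reaction energy in electronic energy between the separate, relaxed molecules of the two sides at M06-2X/def2-TZVP//B3LYP-D3(BJ)/def2-SVP in the gas phase that comes to -3.1 kcal/mol. Then comes a reaction energy in electronic energy between the separate, relaxed molecules of the two sides at PBE0-D3(BJ)/def2-SVP//B3LYP-D3(BJ)/def2-SVP in the gas phase that comes to 1.5 kcal/mol. The series closes with a reaction energy in electronic energy between the separate, relaxed molecules of the two sides at ωB97X-D/6-311+G(d,p)//B3LYP-D3(BJ)/def2-SVP in the gas phase that comes to 1.1 kcal/mol.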